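`C[C@@:2]1(O)[CH2:7][C@H:1]1O`

Notes on a ring opening, starting from the drawing: C2 carries a methyl group and a hydroxyl group, C1 next to it carries a hydroxyl group and one hydrogen, and C7 is a methylene carbon carrying H7 and a second hydrogen. The step as drawn: `C[C@@:2]1(O)[CH2:7][C@H:1]1O>>C/[C:2](O)=[CH:7]/[CH2:1]O`. This step is classed by the bonds that change in it: a carbon-hydrogen bond forms, a carbon-carbon bond breaks, a carbon-hydrogen bond breaks and a carbon-carbon single bond becomes a double bond; the other members are steps that start from one molecule, taken from two public data sets and computed anew, that share this pattern. Of a structure only the changing bonds, and which of them have an atom in common, decide on membership; 10 non-hydrogen atoms is the largest member's size.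

The reactant is a cyclopropane diol: a ring of three carbons, C1, C2 and C7, with its two hydroxyl groups on neighbouring ring carbons. H7 moves from C7 to C1: the C7-H7 bond breaks and the C1-H7 bond forms. In the same step the C2-C1 bond breaks, which opens the ring, and C2-C7 rises to a double bond. At the saddle point the reacting atoms form a ring of four atoms. The product is an open-chain enol. New in it is the double bond between C2 and C7, with the methyl group and a hydroxyl group on C2 and one hydrogen on C7; C1 is now a chain end bearing its hydroxyl group and two hydrogens, the former H7 among them. As drawn, the methyl group and C1 lie on opposite sides of the double bond. The two stereocentres of the reactant, C1 and C2, are gone.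

Barriers from the minimum at the reactant end of the path, in electronic energy, in the gas phase, on geometries optimised at B3LYP-D3(BJ)/def2-SVP. From M06-2X/def2-TZVP to ωB97M-V/def2-TZVP this step's barrier goes from 69.3 kcal/mol to 66.8 kcal/mol: by -2.5 kcal/mol. Among the 309 steps of its class computed alike the median move is +0.2 kcal/mol; between -1.6 kcal/mol and +1.3 kcal/mol lie eight of ten: this step lies under the lower end of that span. A small median move, +0.2 kcal/mol: the allowance is what to mind; for a next step of this class computed alike, add the class's median to its barrier at M06-2X/def2-TZVP and allow 1.8 kcal/mol either way for the barrier at ωB97M-V/def2-TZVP: it held in eight of ten or more of these steps. With nothing added this step's barriers at M06-2X/def2-TZVP and at ωB97M-V/def2-TZVP lie 2.5 kcal/mol apart; once the median is added the distance is 2.7 kcal/mol (the sum: 69.5 kcal/mol): outside the allowance; on this step the median added makes the miss larger, not smaller. This step is one of the 309 steps counted.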